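In `C1COC([C@@H:4]([O:9][CH:2]=[CH2:8])[CH:6]=[CH2:7])O1` the carbon C4 carries three groups: the ether oxygen O9, the vinyl group C6-C7 and a five-membered dioxolane ring. O9 is bonded in turn to the vinyl group C2-C8, and neither vinyl group bears a further substituent. The chain C8, C2, O9, C4, C6, C7 can fold so that its two ends meet. Then C8-C7 forms and O9-C4 breaks. C2-O9 rises to a double bond, and C4-C6 rises to a double bond. C8-C2 drops to a single bond, and C6-C7 drops to a single bond. The result is the aldehyde `C1COC(/[CH:4]=[CH:6]\[CH2:7][CH2:8][CH:2]=[O:9])O1`, whose alkene is drawn cis. At the transition state the reacting atoms form a ring of six atoms in a chair.

From the structures one would expect a pericyclic shift of electrons whose cost is that of reaching the chair with both double bonds partly broken. The forecaster reasoned that the bare vinyl termini would leave the barrier close to that of the parent system. The forecaster thought that the acetal group on C4 would offer no conjugative help, and that it might push the barrier up slightly. A pseudoaxial acetal group, needed for the cis alkene, was expected to add a further penalty. For the reaction energy, the forecaster argued that gaining a carbonyl group should release much energy, and that the cis alkene should take some of it back.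

The convention comes next: unless something else is named, an energy here is an electronic energy at ωB97M-V/def2-TZVP on geometries from B3LYP-D3(BJ)/def2-SVP in the gas phase, and a barrier is counted from the reactant at its lowest located minimum. For this saddle point the calculation finds a barrier of 32.6 kcal/mol in electronic energy above the reactant at its lowest located minimum at ωB97M-V/def2-TZVP//B3LYP-D3(BJ)/def2-SVP in the gas phase. The blind forecast of 30.0 kcal/mol for the barrier in electronic energy above the reactant at its lowest located minimum at ωB97M-V/def2-TZVP//B3LYP-D3(BJ)/def2-SVP in the gas phase came out 2.6 kcal/mol too low. On the balance between the two sides, the blind forecast of -18.0 kcal/mol for the reaction energy in electronic energy between the separate, relaxed molecules of the two sides at ωB97M-V/def2-TZVP//B3LYP-D3(BJ)/def2-SVP in the gas phase came out 0.9 kcal/mol too low, which counts as a hit.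

The same saddle point can be quoted in other kinds of energy. As to zero-point energy, going from electronic energy to electronic energy with zero-point energy at B3LYP-D3(BJ)/def2-SVP in the gas phase moves the barrier, counted from the reactant at its lowest located minimum, by 0.8 kcal/mol, which counts as about the same. One kind further on, going from electronic energy to enthalpy at B3LYP-D3(BJ)/def2-SVP in the gas phase lowers the barrier, counted from the reactant at its lowest located minimum, by 1.4 kcal/mol. The harmonic treatment then yields a barrier of 33.0 kcal/mol in free energy (harmonic, 1 atm) above the reactant at its lowest located minimum at ωB97M-V/def2-TZVP//B3LYP-D3(BJ)/def2-SVP in the gas phase. In the treatment of low modes after Grimme, the entropy of each vibration lies between that of a harmonic oscillator and that of a free rotor, closer to the rotor the softer the vibration, while zero-point energy and enthalpy stay harmonic. With it comes a barrier of 32.6 kcal/mol in free energy (low modes after Grimme, 1 atm) above the reactant at its lowest located minimum at ωB97M-V/def2-TZVP//B3LYP-D3(BJ)/def2-SVP in the gas phase. With the other standard state, the result is a barrier of 32.6 kcal/mol in free energy (low modes after Grimme, 1 M) above the reactant at its lowest located minimum at ωB97M-V/def2-TZVP//B3LYP-D3(BJ)/def2-SVP in the gas phase.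

The starting point of the count can also be changed, and the path itself supplies a barrier of 29.5 kcal/mol in electronic energy above the minimum at the reactant end of the path at ωB97M-V/def2-TZVP//B3LYP-D3(BJ)/def2-SVP in the gas phase.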